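Question: follow the addition of `O=C=O` to `C=C(C)C(C)=O` along its computed path and say where the transition state lies, how high it stands and in what order the ring bonds close.

Begin at the reactant end, with all bonds as drawn. In `CC(=O)[C:2](C)=[CH2:1]` the methylene carbon C1 is doubly bonded to C2, and C2 carries a methyl group and an acetyl group. In `O=[C:9]=[O:6]` the carbon C9 is doubly bonded to two oxygen atoms, one of which is O6. The product `CC(=O)[C:2]1(C)[O:6][C:9](=O)[CH2:1]1` contains a ring of four atoms, made up of C1, C2, O6 and C9. Reading the two sides against each other gives the list of changes. C1-C9 forms. C2-O6 forms. C2-C1 drops to a single bond, and C9-O6 drops to a single bond as well. The second oxygen on C9 stays doubly bonded and becomes the carbonyl oxygen of the ring; the acetyl and methyl groups on C2 are carried through unchanged. At the transition state the reacting atoms form a ring of four atoms.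

Three things are open. Where on the path does the transition state lie? How high is it? Do the two new bonds close together, or one after the other?

Two conventions are needed to follow the path. For the energies, barriers are counted from the complex of the two partners; unless something else is named they are given in electronic energy, in the gas phase, at B3LYP-D3(BJ)/def2-SVP. For the bonding, bond orders are Wiberg bond orders in the IAO basis.

Look now at the two gaps that have to close, methylene carbon to the carbon of the second partner and substituted carbon to oxygen, close to the start of the stretch. The calculation finds that at 2% of the stretch of the path in which the bonds change the electronic energy at B3LYP-D3(BJ)/def2-SVP in the gas phase is 24.1 kcal/mol above the complex of the two partners, with C1-C9 at 2.23 Å (bond order 0.09), C2-O6 at 2.41 Å (0.01).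

The next thing to look at is the same pair of contacts near the middle of the stretch, each length with its bond order, and the energy that goes with them. There, at 49% of that stretch the energy is 49.6 kcal/mol, with C1-C9 at 1.72 Å (bond order 0.66), C2-O6 at 2.15 Å (0.24).

Where is the top of the path relative to this point? In the calculation the transition state comes at 44% of the stretch of the path in which the bonds change.

How high is that top? The optimised saddle point stands for a barrier of 50.1 kcal/mol in electronic energy above the complex of the two partners at B3LYP-D3(BJ)/def2-SVP in the gas phase. A single-point energy on the same geometries yields a barrier of 53.1 kcal/mol in electronic energy above the complex of the two partners at ωB97M-V/def2-TZVP//B3LYP-D3(BJ)/def2-SVP in the gas phase.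

That leaves the question of sequence for the two ring-closing bonds. Is there an intermediate between them? As computed, the path runs in one stage. As for the sequence within it, along the path C2-O6 lags behind C1-C9.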